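Student: How do I tell which way round this azide adds to this alkyne?

Tutor: Does it make any difference to the barrier which alkyne carbon meets the substituted nitrogen? Begin with the two molecules, `CS(=O)(=O)[N:3]=[N+:1]=[N-:4]` and `c1csc([C:8]#[CH:6])c1`. Read the labels along the azide chain: N3 carries the methanesulfonyl group, N1 is the middle atom with a positive formal charge, and N4 is the terminal atom with a negative one. On the alkyne, C8 carries the thiophene ring and C6 carries the hydrogen. The two ends of the azide chain are the atoms that bond to the alkyne, and each alkyne carbon can take either end. That is the fork.

Take the path named substituted carbon at substituted nitrogen, drawn as `CS(=O)(=O)[N:3]=[N+:1]=[N-:4].c1csc([C:8]#[CH:6])c1>>CS(=O)(=O)[n:3]1[n:1][n:4][cH:6][c:8]1-c1cccs1`. Here N3-C8 and N4-C6 form, and in the product N3 and C8 are neighbours in the ring. Now take the path named substituted carbon at terminal nitrogen, drawn as `CS(=O)(=O)[N:3]=[N+:1]=[N-:4].c1csc([C:8]#[CH:6])c1>>CS(=O)(=O)[n:3]1[n:1][n:4][c:8](-c2cccs2)[cH:6]1`. Here N3-C6 and N4-C8 form, and in the product C6 stands between N3 and C8. Each product holds a five-membered ring of three nitrogens and two carbons.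

Three things are open. How high is the barrier on each path? How far apart do the two barriers lie? And what differs between the two transition states?

For the saddle points, the charges are IAO charges and the bond orders are of Wiberg's kind, in the IAO basis, at B3LYP-D3(BJ)/def2-SVP. Where along the way does each one fall? The transition state is early in both paths. What the two share comes next. The two paths are about the same in the mean share of their change in bond order that the two forming bonds have made and the charge on N4, all at the transition state.

Now the heights. What follows is electronic energy at ωB97M-V/def2-TZVP on geometries from B3LYP-D3(BJ)/def2-SVP in the gas phase, with each barrier counted from the separated molecules, wherever nothing else is named. Each path has its barrier, and the two stand side by side here: the barrier in electronic energy above the separated molecules at ωB97M-V/def2-TZVP//B3LYP-D3(BJ)/def2-SVP in the gas phase on the substituted carbon at substituted nitrogen path, 20.5 kcal/mol, and that on the substituted carbon at terminal nitrogen path, 20.6 kcal/mol, are about the same. How far apart is that? The barrier in electronic energy above the separated molecules at ωB97M-V/def2-TZVP//B3LYP-D3(BJ)/def2-SVP in the gas phase of the substituted carbon at terminal nitrogen path and that of the substituted carbon at substituted nitrogen path lie 0.1 kcal/mol apart, which counts as about the same. For the verdict, the substituted carbon at substituted nitrogen path and the substituted carbon at terminal nitrogen path lie too close to name a winner.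

With the barriers set down, turn to the transition states, one question at a time. What charge does N3 carry at each saddle point? The charge on N3 at the transition state of the substituted carbon at terminal nitrogen path, -0.45 e, is more positive than that at the transition state of the substituted carbon at substituted nitrogen path, -0.50 e. And the alkyne carbons? The calculation has a charge of 0.03 e on C8 at the transition state of the substituted carbon at substituted nitrogen path beside a charge of -0.19 e on C6. Across the fork stand a charge of -0.17 e on C6 at the transition state of the substituted carbon at terminal nitrogen path and a charge of -0.05 e on C8.

How evenly do the two new bonds come on in each path? The synchronicity at the transition state of the substituted carbon at substituted nitrogen path, 0.71, is smaller than that at the transition state of the substituted carbon at terminal nitrogen path, 0.97. N3-C6 and N4-C8 are about equally far along at the transition state of the substituted carbon at terminal nitrogen path.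

The products come next. The reaction energy in electronic energy between the separate, relaxed molecules of the two sides at ωB97M-V/def2-TZVP//B3LYP-D3(BJ)/def2-SVP in the gas phase on the substituted carbon at substituted nitrogen path, -63.3 kcal/mol, is higher than that on the substituted carbon at terminal nitrogen path, -66.1 kcal/mol.

Finally, the level used for the geometries has barriers of its own. The calculation has a barrier on the substituted carbon at substituted nitrogen path of 13.3 kcal/mol in electronic energy above the separated molecules at B3LYP-D3(BJ)/def2-SVP in the gas phase beside a barrier on the substituted carbon at terminal nitrogen path of 14.3 kcal/mol in electronic energy above the separated molecules at B3LYP-D3(BJ)/def2-SVP in the gas phase.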